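Which bonds does the step `C=C(C)[C:2](=O)[CH2:7][CH2:4]O>>O[CH:4]=[CH2:7].C=C(C)[CH:2]=O` change, and what barrier does it have in two kinds of calculation? C2-H4 has to form, while C4-H4 and C7-C2 have to break. In this step a carbon-hydrogen bond forms, a carbon-carbon bond breaks, a carbon-hydrogen bond breaks and a carbon-carbon single bond becomes a double bond; the steps of its class, steps that start from one molecule, taken from two public data sets and computed anew, all share this pattern of bonds between the same elements. Membership goes by the changing bonds and by which of them share an atom, not by what else the molecule bears; the largest member has 10 non-hydrogen atoms.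

The reactant `C=C(C)[C:2](=O)[CH2:7][CH2:4]O` is a single open-chain ketone with an alcohol group at the end of its chain. Its carbonyl carbon C2 bears the oxygen, an isopropenyl group and the methylene carbon C7. C7 is joined to C4, which carries the hydroxyl group, H4 and one further hydrogen. H4 passes between C4 and C2, two carbons that share the neighbour C7. At the saddle point the reacting atoms C2, C7, C4 and H4 form a ring of four atoms. Two molecules result from the one. The first is the enol `[CH2:7]=[CH:4]O`, with C4-C7 as its new double bond, the hydroxyl group and one hydrogen on C4, and C7 as a methylene end. The second is the unsaturated aldehyde `C=C(C)[CH:2]=O`, in which C2 now bears the former H4 as its aldehyde hydrogen.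

Electronic energies in the gas phase, barriers from the minimum at the reactant end of the path; both levels on geometries from B3LYP-D3(BJ)/def2-SVP. The barrier of this step: 71.7 kcal/mol at B3LYP-D3(BJ)/def2-SVP; 73.4 kcal/mol at ωB97M-V/def2-TZVP; the move, +1.7 kcal/mol. Its class, 309 steps computed alike, has a median of +2.7 kcal/mol for that change, with eight of ten from +0.1 kcal/mol to +5.4 kcal/mol: this step lies inside that span. For a next step computed alike expect the barrier at ωB97M-V/def2-TZVP within 2.7 kcal/mol of its barrier at B3LYP-D3(BJ)/def2-SVP plus the class's median: of the steps counted, eight of ten or more bear that out. For this step the sum of 71.7 kcal/mol and the median is 74.4 kcal/mol; the barrier at ωB97M-V/def2-TZVP is 73.4 kcal/mol, 1.0 kcal/mol away, within the allowance; without the median the distance is 1.7 kcal/mol. This step is itself among the 309 steps counted.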